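The bonds to make and break are read from `C[C:9]#[C:5]C.COc1cccc([S:4][OH:1])c1>>COc1cccc([S@:4](/[C:5](C)=[CH:9]/C)=[O:1])c1`: C9-H1 and C5-S4 form, and O1-H1 breaks. The step drawn here, read from left to right, is a syn addition of a sulfenic acid to an alkyne over five centres, giving the vinyl sulfoxide. Two molecules stand on the left. The first, `C[C:9]#[C:5]C`, is a four-carbon alkyne whose triple bond C9-C5 carries one methyl group at each end. The second, `COc1cccc([S:4][OH:1])c1`, is a sulfenic acid: S4 is bonded to a benzene ring and to O1, and O1 carries H1. On that six-membered ring a methoxy group stands meta to S4. One molecule stands on the right, the vinyl sulfoxide `C/[CH:9]=[C:5](\C)[S@:4](=[O:1])c1cccc(OC)c1`. In it, C5 carries a methyl group and S4, and C9 carries a methyl group and the former H1. C9-C5, a triple bond in the alkyne, is drawn as a double bond here. Across it, S4 and H1 are drawn cis to each other, as are the two methyl groups. O1 is bonded to S4 alone, by a bond drawn double, where the acid has a single one. S4 has three neighbours, namely the ring carbon, O1 and C5, and is drawn as a stereocentre of one defined configuration. Both levels are run on one set of geometries, from B3LYP-D3(BJ)/def2-SVP; the energies are electronic, in the gas phase; reaction energies are differences between the separate, relaxed molecules of the two sides. At B3LYP/def2-SVP this step's reaction energy is -14.0 kcal/mol; at B3LYP-D3(BJ)/def2-SVP it is -22.6 kcal/mol: a shift of -8.6 kcal/mol. Over 289 counted steps of this class, the shift has a median of -7.2 kcal/mol, eight of ten from -9.7 kcal/mol to -5.6 kcal/mol; among those counted, this step lies inside that span. On a further step of the class, the reaction energy at B3LYP-D3(BJ)/def2-SVP is estimated as the one at B3LYP/def2-SVP less 7.2 kcal/mol; the margin is 2.5 kcal/mol (how far the span above reaches from its median); the margin tells how well the one level can stand in for the other in this class, not how accurate either is. Worked on this step, -14.0 kcal/mol less 7.2 kcal/mol makes -21.2 kcal/mol; the value computed at B3LYP-D3(BJ)/def2-SVP is -22.6 kcal/mol, a gap of 1.4 kcal/mol, inside the margin.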